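Note to self, on what "the barrier" means for this one saddle point.

Two bonds to make in `C=C[C:6]#[N+:1][O-:7].CO[C@H](C)[CH:8]=[O:3]>>C=C[C:6]1=[N:1][O:7][C@H:8]([C@@H](C)OC)[O:3]1`: C6-O3 and O7-C8. No bond breaks outright as drawn. O3-C8 drops to a single bond, and C6-N1, triple on the left, is drawn double on the right. N1 carries the positive charge and O7 the negative one on the left; both are neutral on the right. C6, N1, O7, C8 and O3 close into a ring of five atoms. The alkene end on C6 and the side chain on C8 stay as drawn.

As drawn, from left to right, this step is a 1,3-dipolar cycloaddition of a nitrile oxide to a carbonyl group.

What is open: how high is the barrier, and which barrier do I mean? What happens to the number when the kind of energy, the level or the medium changes? And where does the step end?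

Energies are given in electronic energy at ωB97M-V/def2-TZVP//B3LYP-D3(BJ)/def2-SVP in the gas phase, unless something else is named, and a barrier is counted from the separated molecules.

For this saddle point the calculation finds a barrier in electronic energy above the separated molecules at ωB97M-V/def2-TZVP//B3LYP-D3(BJ)/def2-SVP in the gas phase that comes to 9.4 kcal/mol. Zero-point energy is the next term to bring in, and with it the step has a barrier in electronic energy with zero-point energy above the separated molecules at ωB97M-V/def2-TZVP//B3LYP-D3(BJ)/def2-SVP in the gas phase that comes to 10.7 kcal/mol.

The enthalpy of activation is the difference in enthalpy between the saddle point and the separated molecules. For this pair the step has a barrier in enthalpy above the separated molecules at ωB97M-V/def2-TZVP//B3LYP-D3(BJ)/def2-SVP in the gas phase that comes to 10.0 kcal/mol.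

Free energy is next, and here the step has a barrier in free energy (harmonic, 1 atm) above the separated molecules at ωB97M-V/def2-TZVP//B3LYP-D3(BJ)/def2-SVP in the gas phase that comes to 23.4 kcal/mol. The low modes get their own treatment in a barrier in free energy (low modes after Grimme, 1 atm) above the separated molecules at ωB97M-V/def2-TZVP//B3LYP-D3(BJ)/def2-SVP in the gas phase that comes to 24.1 kcal/mol. Switching the standard state brings a barrier in free energy (harmonic, 1 M) above the separated molecules at ωB97M-V/def2-TZVP//B3LYP-D3(BJ)/def2-SVP in the gas phase that comes to 21.5 kcal/mol. With both changes in place, the calculation holds a barrier in free energy (low modes after Grimme, 1 M) above the separated molecules at ωB97M-V/def2-TZVP//B3LYP-D3(BJ)/def2-SVP in the gas phase that comes to 22.2 kcal/mol.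

Now the level, with the geometries left alone. With the saddle point and the minima on both sides kept as optimised at B3LYP-D3(BJ)/def2-SVP, the barrier in electronic energy above the separated molecules in the gas phase comes to 7.2 kcal/mol at B3LYP-D3(BJ)/def2-SVP, 8.0 kcal/mol at PBE0-D3(BJ)/def2-SVP, 9.9 kcal/mol at PBE0-D3(BJ)/def2-TZVP, 13.7 kcal/mol at ωB97X-D/def2-TZVP and 9.4 kcal/mol at ωB97M-V/def2-TZVP.

Each of these can also be read as a shift. Taking them one at a time, set against B3LYP-D3(BJ)/def2-SVP, PBE0-D3(BJ)/def2-SVP//B3LYP-D3(BJ)/def2-SVP moves the barrier, counted from the separated molecules, by 0.8 kcal/mol, which counts as about the same, both in electronic energy in the gas phase. Next in line, set against B3LYP-D3(BJ)/def2-SVP, PBE0-D3(BJ)/def2-TZVP//B3LYP-D3(BJ)/def2-SVP raises the barrier, counted from the separated molecules, by 2.7 kcal/mol, both in electronic energy in the gas phase. And for the third, set against B3LYP-D3(BJ)/def2-SVP, ωB97X-D/def2-TZVP//B3LYP-D3(BJ)/def2-SVP raises the barrier, counted from the separated molecules, by 6.5 kcal/mol, both in electronic energy in the gas phase.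

Solvent comes last, with two continuum models for each of two solvents. Starting with the polar-named pair aside, going from the gas phase to a conductor-like polarizable continuum model of acetonitrile at B3LYP-D3(BJ)/def2-SVP, in electronic energy, raises the barrier, counted from the separated molecules, by 3.2 kcal/mol. Beside it, going from the gas phase to the SMD (solvation model based on density) continuum model of acetonitrile at B3LYP-D3(BJ)/def2-SVP, in electronic energy, raises the barrier, counted from the separated molecules, by 3.1 kcal/mol. Toluene is the other solvent, and going from the gas phase to a conductor-like polarizable continuum model of toluene at B3LYP-D3(BJ)/def2-SVP, in electronic energy, raises the barrier, counted from the separated molecules, by 1.7 kcal/mol. Beside that, going from the gas phase to the SMD (solvation model based on density) continuum model of toluene at B3LYP-D3(BJ)/def2-SVP, in electronic energy, raises the barrier, counted from the separated molecules, by 2.4 kcal/mol.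

The calculation reports a reaction energy in electronic energy between the minima at the two ends of the path at B3LYP-D3(BJ)/def2-SVP in the gas phase that comes to -28.4 kcal/mol. The step ends with a reaction energy in electronic energy between the minima at the two ends of the path at ωB97M-V/def2-TZVP//B3LYP-D3(BJ)/def2-SVP in the gas phase that comes to -37.4 kcal/mol.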